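`C/[N:9]=[CH:1]/[CH:2]=[C:6](/c1cc(F)cc(F)c1)[O:5][C:4](C)=O`

Start with the groups on the reacting atoms. The left-hand structure has a methyl group on N9, which is double-bonded to C1; C1 is joined to C2, and C2 is double-bonded to C6. C6 carries an aryl ring with two fluorines and also O5, and O5 bears the acetyl group through its carbonyl carbon C4. The reaction as drawn is `C/[N:9]=[CH:1]/[CH:2]=[C:6](/c1cc(F)cc(F)c1)[O:5][C:4](C)=O>>C[N:9](/[CH:1]=[CH:2]\[C:6](c1cc(F)cc(F)c1)=[O:5])[C:4](C)=O`. On the right-hand side C4 stands on N9, and O5 is a ketone oxygen on C6. N9-C4 forms and O5-C4 breaks. C1-C2 rises to a double bond, C6-O5 rises to a double bond, N9-C1 drops to a single bond and C2-C6 drops to a single bond.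

As drawn, from left to right, this step is a 1,5-shift of an acyl group from oxygen to nitrogen.

The forecaster judged the imine nitrogen a modestly nucleophilic partner and the acetyl carbonyl a reasonable electrophile. It expected the approach to be easy in a geometric sense. The forecaster reasoned that the cost would lie in a partly tetrahedral C4 and a partly broken carbon-oxygen bond. It thought the enol oxygen a mediocre leaving group until the ketone formed. The forecaster thought the two fluorines would help a little. The forecaster expected the step to run clearly downhill. It reasoned that the amide group would outweigh the ester group. It expected the usual gain from enol to ketone to be partly offset by the lost imine double bond. It expected the conjugation from the acylated nitrogen into the aryl ketone to add further stabilisation.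

From here on, energies are given in electronic energy at ωB97M-V/def2-TZVP//B3LYP-D3(BJ)/def2-SVP in the gas phase, unless something else is named, and a barrier is counted from the reactant at its lowest located minimum. The calculation finds a barrier in electronic energy above the reactant at its lowest located minimum at ωB97M-V/def2-TZVP//B3LYP-D3(BJ)/def2-SVP in the gas phase that comes to 10.7 kcal/mol. The blind forecast of 27.0 kcal/mol for the barrier in electronic energy above the reactant at its lowest located minimum at ωB97M-V/def2-TZVP//B3LYP-D3(BJ)/def2-SVP in the gas phase lies 16.3 kcal/mol over the calculated value.

How far does this number depend on the kind of energy? Zero-point energy is the vibrational energy that a molecule keeps even at absolute zero. With that term included, the calculation has a barrier in electronic energy with zero-point energy above the reactant at its lowest located minimum at ωB97M-V/def2-TZVP//B3LYP-D3(BJ)/def2-SVP in the gas phase that comes to 10.9 kcal/mol. Enthalpy brings a barrier in enthalpy above the reactant at its lowest located minimum at ωB97M-V/def2-TZVP//B3LYP-D3(BJ)/def2-SVP in the gas phase that comes to 10.0 kcal/mol. Free energy comes in four variants, by the treatment of low modes and by the standard state. The harmonic treatment gives a barrier in free energy (harmonic, 1 atm) above the reactant at its lowest located minimum at ωB97M-V/def2-TZVP//B3LYP-D3(BJ)/def2-SVP in the gas phase that comes to 13.2 kcal/mol. Its counterpart at the other standard state is a barrier in free energy (harmonic, 1 M) above the reactant at its lowest located minimum at ωB97M-V/def2-TZVP//B3LYP-D3(BJ)/def2-SVP in the gas phase that comes to 13.2 kcal/mol. The low-mode treatment gives a barrier in free energy (low modes after Grimme, 1 atm) above the reactant at its lowest located minimum at ωB97M-V/def2-TZVP//B3LYP-D3(BJ)/def2-SVP in the gas phase that comes to 12.3 kcal/mol. Its counterpart at the other standard state is a barrier in free energy (low modes after Grimme, 1 M) above the reactant at its lowest located minimum at ωB97M-V/def2-TZVP//B3LYP-D3(BJ)/def2-SVP in the gas phase that comes to 12.3 kcal/mol.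

Next the geometries stay fixed and only the level of the energy varies. With the saddle point and the minima on both sides kept as optimised at B3LYP-D3(BJ)/def2-SVP, the barrier in electronic energy above the reactant at its lowest located minimum in the gas phase comes to 7.5 kcal/mol at B3LYP-D3(BJ)/def2-SVP, 11.1 kcal/mol at B3LYP/6-31G(d), 10.6 kcal/mol at M06-2X/6-31G(d), 6.0 kcal/mol at PBE0-D3(BJ)/def2-SVP and 10.7 kcal/mol at ωB97M-V/def2-TZVP. Three shifts against the level of the geometries complete the comparison. In electronic energy in the gas phase, the change from B3LYP-D3(BJ)/def2-SVP to B3LYP/6-31G(d)//B3LYP-D3(BJ)/def2-SVP raises the barrier, counted from the reactant at its lowest located minimum, by 3.6 kcal/mol. In electronic energy in the gas phase, the change from B3LYP-D3(BJ)/def2-SVP to M06-2X/6-31G(d)//B3LYP-D3(BJ)/def2-SVP raises the barrier, counted from the reactant at its lowest located minimum, by 3.1 kcal/mol. In electronic energy in the gas phase, the change from B3LYP-D3(BJ)/def2-SVP to PBE0-D3(BJ)/def2-SVP//B3LYP-D3(BJ)/def2-SVP lowers the barrier, counted from the reactant at its lowest located minimum, by 1.5 kcal/mol.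

What remains is where the step leads. The step has a reaction energy in electronic energy between the minima at the two ends of the path at ωB97M-V/def2-TZVP//B3LYP-D3(BJ)/def2-SVP in the gas phase that comes to -6.3 kcal/mol. It shows a reaction energy in electronic energy between the minima at the two ends of the path at B3LYP-D3(BJ)/def2-SVP in the gas phase that comes to -6.6 kcal/mol. It also carries a reaction energy in electronic energy between the separate, relaxed molecules of the two sides at ωB97M-V/def2-TZVP//B3LYP-D3(BJ)/def2-SVP in the gas phase that comes to -9.4 kcal/mol. The blind forecast of -14.0 kcal/mol for the reaction energy in electronic energy between the separate, relaxed molecules of the two sides at ωB97M-V/def2-TZVP//B3LYP-D3(BJ)/def2-SVP in the gas phase lies 4.6 kcal/mol under the calculated value.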